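Question: `C[c:1]1[n:2][c:8](=O)[o:7][n:4]1C>>C[C:1]1([N:2]=[C:8]=O)[O:7][N:4]1C` Of the ring atoms of the five-membered heterocycle, is it the ring oxygen between the carbonyl carbon and the methylated nitrogen whose charge turns more negative than any other on the way to the transition state?

Answer: The reactant `C[c:1]1[n:2][c:8](=O)[o:7][n:4]1C` is a five-membered ring with an exocyclic carbonyl oxygen, a methyl group on carbon and a methyl group on nitrogen. The product `C[C:1]1([N:2]=[C:8]=O)[O:7][N:4]1C` is a three-membered ring of carbon, oxygen and nitrogen that bears an isocyanate group. C1-O7 forms and C8-O7 breaks.

Reactant end of the path, transition state, product end: in that order, the labelled atoms' IAO charges, at B3LYP-D3(BJ)/def2-SVP, in e: C1 0.26, 0.43, 0.42; N4 0.03, -0.08, -0.11; O7 -0.27, -0.43, -0.35; C8 0.55, 0.53, 0.52; N2 -0.39, -0.38, -0.34. O7 is the ring oxygen, bonded to the carbonyl carbon and to the methylated nitrogen in the reactant, and among the labelled atoms O7 has become more negative by 0.16 e on the way to the transition state, more than any other. C1 is the ring carbon with the methyl group, placed between the two ring nitrogens, and on the way to the transition state C1 has become more positive by 0.17 e: the largest such shift among the labelled atoms.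

Again reactant end, transition state, product end of the path: the Wiberg orders (IAO basis, at B3LYP-D3(BJ)/def2-SVP) of the bonds that change: C1-O7 0.06, 0.38, 0.93; C8-O7 0.90, 0.34, 0.01; N4-C1 1.25, 1.02, 0.94; C1-N2 1.54, 1.27, 0.98; C8-N2 1.16, 1.47, 1.92. C8-O7 joins the ring oxygen to the carbonyl carbon, C1-O7 is the new bond of the three-membered ring, and at the transition state C8-O7, which breaks, has gone through 63% of its change in bond order, the most among the bonds that form or break, and C1-O7, which forms, through 36%, the least. Over the bonds that form or break (C1-O7 and C8-O7), and not over those that only change their order, the synchronicity at the transition state comes to 0.73; at 1 all of them would have gone through the same share of their change in bond order. Added up over the changing bonds that end at one atom, the Wiberg orders at the reactant end of the path, at the transition state and at the product end come to: O7 (C1-O7 and C8-O7): 0.96, 0.72, 0.94, lowest at the transition state; C1 (C1-O7, N4-C1 and C1-N2): 2.85, 2.67, 2.85, lowest at the transition state. For the passage of O7 from the carbonyl carbon to the methyl-bearing carbon the calculation gives a 66.6 kcal/mol barrier in electronic energy above the minimum at the reactant end of the path at ωB97M-V/def2-TZVP//B3LYP-D3(BJ)/def2-SVP in the gas phase.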